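Look at this reaction and pick out the bonds that have to be made and broken: `C[C@H:8](O)[C:3](=O)[N:4]=[C:5](N)N>>C[C@H:8](O)[C:5](N)(N)[N:4]=[C:3]=O`. The class of this step gathers steps that start from one molecule, drawn from two public data sets and recomputed at one level, in each of which, as here, a carbon-carbon bond forms, a carbon-carbon bond breaks, a carbon-nitrogen single bond becomes a double bond and a carbon-nitrogen double bond becomes a single bond. For the class it counts which bonds change and which of them share an atom, nothing else in the molecule; no member has more than 10 non-hydrogen atoms.

Which bonds are they here? C8-C5 has to be made, and C8-C3 has to be broken. Now read the reactant from left to right. You meet a methyl group on C8, and C8 also bears a hydroxyl group and one hydrogen; it is a stereocentre. C8 is joined to C3, a carbonyl carbon. C3 is joined by a single bond to N4, and N4 is joined by a double bond to C5. What does C5 carry? Two amino groups: C5 is the centre of a guanidine unit, with an acyl group on N4. Where does C8 end up? On C5. At the saddle point the reacting atoms C8, C3, N4 and C5 form a ring of four atoms. You can name what happens to the other two bonds as well: C3-N4 rises to a double bond, and C5-N4 drops to a single bond. What do you find in the product? C5 is now a saturated carbon bearing C8, two amino groups and N4, and C3 holds double bonds to N4 and to its oxygen, an isocyanate group.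

In this class one molecule passes through the saddle point; its barriers here are measured from the minimum at the reactant end of the path, at B3LYP-D3(BJ)/def2-SVP, on that level's own geometries and harmonic frequencies, the gas ideal at 1 atm, 298.15 K. A free energy of activation holds more than the electronic barrier: the changes in zero-point energy and thermal enthalpy, and the entropy change times minus the temperature. -1.0 kcal/mol: that is the correction of this step, whose barrier is 61.0 kcal/mol in electronic energy and 60.0 kcal/mol in free energy. Among 139 steps of this class the correction runs from -4.0 kcal/mol to -0.6 kcal/mol in four cases of five, with -2.2 kcal/mol as its median; the step told here lies inside that range. An estimate for a further step of the class: its electronic barrier with 2.2 kcal/mol taken off, give or take 1.8 kcal/mol; at least four counted steps in five bear that out. For this step the median correction gives 58.8 kcal/mol, the computed barrier 60.0 kcal/mol: a gap of 1.2 kcal/mol, inside the margin.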